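Here is the step on the board today, so look at it with me: `[CH:4]#[N+:1][NH-:2].CC(C)(C)[CH:3]=[C:7](C)C>>CC(C)(C)[C@@H:3]1[CH:4]=[N:1][NH:2][C:7]1(C)C`. Seeing only these structures, the forecaster thought of a linear dipole adding across the double bond of an alkene. As drawn, from left to right, this step is a 1,3-dipolar cycloaddition of a nitrile imine to an alkene. To fix the names, partner A is `[CH:4]#[N+:1][NH-:2]`, which bears N1, N2 and C4, and partner B is `C[C:7](C)=[CH:3]C(C)(C)C`, which bears C3 and C7.

What can you read off the drawing alone? C4 carries one hydrogen, C3 carries a tert-butyl group and C7 carries two methyl groups. The new bonds are C4-C3 and N2-C7, and a ring of five atoms closes.

Now follow the forecast. Where would each new bond stand at the saddle point? The forecaster reasoned that C4 would be the more reactive end of the dipole. The single tert-butyl group on C3 should be able to rotate away. N2 would have to arrive between the two methyl groups on C7, and the forecaster judged that contact to be the difficult one. The forecaster therefore expected an uneven saddle point, with C4-C3 the shorter contact and N2-C7 the longer one.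

How high would the barrier be? It should be set by the balance of orbital overlap against the distortion needed to bend the dipole and pyramidalize the alkene carbons. The forecaster argued that the contact at C7 would push the barrier up. Counting from a complex of the two partners should add an entropic penalty as they organize.

And where on the path would the saddle point lie? The forecaster reasoned that both forming bonds would remain long. It pictured the dipole as still nearly linear and the alkene as only partly pyramidalized. The forecaster therefore expected an early transition state, closer to the separated partners than to the ring-closed product.

Now open the calculation. Here the level is ωB97M-V/def2-TZVP//B3LYP-D3(BJ)/def2-SVP in the gas phase, energies are told in free energy (harmonic, 1 atm) and a barrier is measured from the complex of the two partners, save where something else is named. Does the path stop at an intermediate? The path runs in one stage, and the saddle point carries a single imaginary frequency of 363i cm-1.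

How high is the climb? Level after level on the same structures (the saddle point and the minima on both sides, from B3LYP-D3(BJ)/def2-SVP), the barrier in free energy (harmonic, 1 atm) above the complex of the two partners in the gas phase reads 16.1 kcal/mol at B3LYP-D3(BJ)/def2-SVP, 14.7 kcal/mol at B3LYP-D3(BJ)/6-31G(d), 18.3 kcal/mol at ωB97X-D/6-311+G(d,p), 18.8 kcal/mol at ωB97X-D/def2-SVP and 18.1 kcal/mol at ωB97M-V/def2-TZVP. The blind forecast of 22.0 kcal/mol for the barrier in free energy (harmonic, 1 atm) above the complex of the two partners at ωB97M-V/def2-TZVP//B3LYP-D3(BJ)/def2-SVP in the gas phase was 3.9 kcal/mol too high. And where does the path end? The step comes with a -51.1 kcal/mol reaction energy in free energy (harmonic, 1 atm) between the minima at the two ends of the path at ωB97M-V/def2-TZVP//B3LYP-D3(BJ)/def2-SVP in the gas phase.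

Let us go to the geometry. The path ends with a C4-C3 distance of 1.52 Å at the product end of the path, and the saddle point has a C4-C3 distance of 2.22 Å at the transition state. The forecast of 2.20 Å for C4-C3 was 0.02 Å too short, which counts as a hit. Next comes the nitrogen-carbon bond, with an N2-C7 distance of 1.49 Å at the product end of the path and an N2-C7 distance of 2.53 Å at the transition state. The forecast of 2.60 Å for N2-C7 was 0.07 Å too long, which counts as a hit.

You can also ask about the electrons. By bond order is meant the Wiberg bond order in the IAO basis, by charge the IAO charge, at B3LYP-D3(BJ)/def2-SVP. What has passed between the two molecules at the saddle point? Partner B has given up 0.07 e of charge at the transition state, and partner A has taken up 0.07 e of charge at the transition state.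

So how far have the new bonds come? The bond order of C4-C3 at the transition state, 0.30, is larger than that of N2-C7, 0.18. C4-C3 has made 30% of its change in bond order at the transition state, and N2-C7 has made 19% of its change in bond order. The two forming bonds have made 24% of their change in bond order on average. The blind forecast that the transition state would be early holds: the transition state is early.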